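In `[CH3:1][OH:4].COC(=O)c1ccc([C:6](C)=[O:3])cc1>>[CH2:1]=[O:4].COC(=O)c1ccc([C@H:6](C)[OH:3])cc1`, C1 carries O4 and three hydrogens, among them H1, and O4 carries H4. On the other side C6 is the carbonyl carbon: it bears O3, a methyl group and a benzene ring, and a methyl ester group stands on that ring at the position across from the attachment of C6.

Reading across the arrow, H1 and H4 leave the alcohol for the carbonyl group. H1-C6 and H4-O3 form, H1-C1 and O4-H4 break, C1-O4 rises to a double bond and C6-O3 drops to a single bond. The step drawn here, read from left to right, is an uncatalysed transfer of two hydrogens from an alcohol to a carbonyl group.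

The structures of the saddle point and of the minima on both sides come from an optimisation at B3LYP-D3(BJ)/def2-SVP, and every other level here is a single point on those structures. How high is the barrier at the level of the optimisation, and what do the other levels give for this same saddle point?

Barriers are counted from the separated molecules; unless something else is named they are given in electronic energy, in the gas phase, at B3LYP-D3(BJ)/def2-SVP. The calculation gives the step a barrier of 25.0 kcal/mol in electronic energy above the separated molecules at B3LYP-D3(BJ)/def2-SVP in the gas phase.

What comes of exchanging the basis set alone? On those geometries the single points yield a barrier of 29.8 kcal/mol in electronic energy above the separated molecules at B3LYP-D3(BJ)/def2-TZVP//B3LYP-D3(BJ)/def2-SVP in the gas phase. And of exchanging the functional, with the original basis set kept? The saddle point then has a barrier of 22.9 kcal/mol in electronic energy above the separated molecules at PBE0-D3(BJ)/def2-SVP//B3LYP-D3(BJ)/def2-SVP in the gas phase. A third functional enters on the original basis set, with a barrier of 28.9 kcal/mol in electronic energy above the separated molecules at ωB97X-D/def2-SVP//B3LYP-D3(BJ)/def2-SVP in the gas phase. On the second basis set it has a barrier of 32.8 kcal/mol in electronic energy above the separated molecules at ωB97X-D/def2-TZVP//B3LYP-D3(BJ)/def2-SVP in the gas phase. The last level differs in both functional and basis set from all of these, and it yields a barrier of 32.7 kcal/mol in electronic energy above the separated molecules at M06-2X/6-311+G(d,p)//B3LYP-D3(BJ)/def2-SVP in the gas phase.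

Now the two ends of the step. The optimisation level gives a 10.0 kcal/mol reaction energy in electronic energy between the separate, relaxed molecules of the two sides at B3LYP-D3(BJ)/def2-SVP in the gas phase. In the same order of levels, the single points on the same geometries start with a 10.8 kcal/mol reaction energy in electronic energy between the separate, relaxed molecules of the two sides at B3LYP-D3(BJ)/def2-TZVP//B3LYP-D3(BJ)/def2-SVP in the gas phase. Next comes a 10.2 kcal/mol reaction energy in electronic energy between the separate, relaxed molecules of the two sides at PBE0-D3(BJ)/def2-SVP//B3LYP-D3(BJ)/def2-SVP in the gas phase. The third functional has a 9.4 kcal/mol reaction energy in electronic energy between the separate, relaxed molecules of the two sides at ωB97X-D/def2-SVP//B3LYP-D3(BJ)/def2-SVP in the gas phase, and then a 10.0 kcal/mol reaction energy in electronic energy between the separate, relaxed molecules of the two sides at ωB97X-D/def2-TZVP//B3LYP-D3(BJ)/def2-SVP in the gas phase. The last level has a 9.3 kcal/mol reaction energy in electronic energy between the separate, relaxed molecules of the two sides at M06-2X/6-311+G(d,p)//B3LYP-D3(BJ)/def2-SVP in the gas phase.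

How far does each barrier stand from the one at the level of the optimisation? For the exchanged basis set, in electronic energy in the gas phase, the change from B3LYP-D3(BJ)/def2-SVP to B3LYP-D3(BJ)/def2-TZVP//B3LYP-D3(BJ)/def2-SVP raises the barrier, counted from the separated molecules, by 4.8 kcal/mol. For the exchanged functional, in electronic energy in the gas phase, the change from B3LYP-D3(BJ)/def2-SVP to PBE0-D3(BJ)/def2-SVP//B3LYP-D3(BJ)/def2-SVP lowers the barrier, counted from the separated molecules, by 2.1 kcal/mol. For the third functional on the original basis set, in electronic energy in the gas phase, the change from B3LYP-D3(BJ)/def2-SVP to ωB97X-D/def2-SVP//B3LYP-D3(BJ)/def2-SVP raises the barrier, counted from the separated molecules, by 3.9 kcal/mol. On the second basis set, in electronic energy in the gas phase, the change from B3LYP-D3(BJ)/def2-SVP to ωB97X-D/def2-TZVP//B3LYP-D3(BJ)/def2-SVP raises the barrier, counted from the separated molecules, by 7.8 kcal/mol. Finally, in electronic energy in the gas phase, the change from B3LYP-D3(BJ)/def2-SVP to M06-2X/6-311+G(d,p)//B3LYP-D3(BJ)/def2-SVP raises the barrier, counted from the separated molecules, by 7.7 kcal/mol.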